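I begin with the bonds that have to change in `C/[N+:4]([O-:3])=[CH:1]/c1cccc(Cl)c1.C1CC1[C:5]#[CH:6]>>C[N:4]1[O:3][CH:6]=[C:5](C2CC2)[C@@H:1]1c1cccc(Cl)c1`. C1-C5 forms. O3-C6 forms. C1-N4 drops to a single bond. C5-C6 drops to a double bond. N4 stays joined to O3. C1 carries the chlorophenyl ring, and C5 carries the cyclopropyl ring. In the product, C1, N4, O3, C6 and C5 make one ring of five atoms.

The step drawn here, read from left to right, is a 1,3-dipolar cycloaddition of a nitrone to an alkyne.

That settles the drawing. Now I list what is open. How high is the saddle point? From which starting point do I count it? How far does the number move with the method and with the medium?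

I fix the convention now. Unless something else is named, barriers are counted from the separated molecules and given in electronic energy, in the gas phase, at ωB97M-V/def2-TZVP//B3LYP-D3(BJ)/def2-SVP.

For this step the calculation finds a 16.0 kcal/mol barrier above the separated molecules, in electronic energy at ωB97M-V/def2-TZVP//B3LYP-D3(BJ)/def2-SVP in the gas phase. That count starts from molecules apart. I turn to the other starting point, where the two partners have already met. This second zero gives a 22.4 kcal/mol barrier above the complex of the two partners, in electronic energy at ωB97M-V/def2-TZVP//B3LYP-D3(BJ)/def2-SVP in the gas phase. How far apart do the two zeros lie at the level of the geometry? Counted from the complex of the two partners the barrier in electronic energy at B3LYP-D3(BJ)/def2-SVP in the gas phase is 8.4 kcal/mol higher than counted from the separated molecules. Keep basis-set superposition in mind: with a double-zeta basis, partners that sit close use each other's basis functions, so the complex and the saddle point both come out a few kcal/mol too low relative to the separated molecules.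

Now I change the method and ask what each one gives. Keeping the structures of the saddle point and of the minima on both sides as B3LYP-D3(BJ)/def2-SVP gave them, the barrier in electronic energy above the separated molecules in the gas phase is 11.6 kcal/mol at B3LYP-D3(BJ)/def2-SVP, 13.1 kcal/mol at M06-2X/6-31G(d), 16.9 kcal/mol at ωB97X-D/6-311+G(d,p) and 16.0 kcal/mol at ωB97M-V/def2-TZVP. I check two of these against the geometry's own method. Going from B3LYP-D3(BJ)/def2-SVP to M06-2X/6-31G(d)//B3LYP-D3(BJ)/def2-SVP, in electronic energy in the gas phase, raises the barrier, counted from the separated molecules, by 1.5 kcal/mol. Going from B3LYP-D3(BJ)/def2-SVP to ωB97X-D/6-311+G(d,p)//B3LYP-D3(BJ)/def2-SVP, in electronic energy in the gas phase, raises the barrier, counted from the separated molecules, by 5.3 kcal/mol.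

Last, I surround the molecules with a continuum. One solvent comes with two models. At B3LYP-D3(BJ)/def2-SVP, in electronic energy, a conductor-like polarizable continuum model of acetonitrile in place of the gas phase raises the barrier, counted from the separated molecules, by 4.2 kcal/mol. At B3LYP-D3(BJ)/def2-SVP, in electronic energy, the SMD (solvation model based on density) continuum model of acetonitrile in place of the gas phase raises the barrier, counted from the separated molecules, by 4.3 kcal/mol. The second solvent also comes with two models. At B3LYP-D3(BJ)/def2-SVP, in electronic energy, a conductor-like polarizable continuum model of toluene in place of the gas phase raises the barrier, counted from the separated molecules, by 2.3 kcal/mol. At B3LYP-D3(BJ)/def2-SVP, in electronic energy, the SMD (solvation model based on density) continuum model of toluene in place of the gas phase raises the barrier, counted from the separated molecules, by 3.0 kcal/mol.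

Where does the path end? It ends at the ring `CN1OC=C(C2CC2)[C@@H]1c1cccc(Cl)c1`. The step has a reaction energy that comes to -39.7 kcal/mol between the minima at the two ends of the path, in electronic energy at ωB97M-V/def2-TZVP//B3LYP-D3(BJ)/def2-SVP in the gas phase. It also has a reaction energy that comes to -35.4 kcal/mol between the minima at the two ends of the path, in electronic energy at B3LYP-D3(BJ)/def2-SVP in the gas phase.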